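I begin with the drawing, and the step as drawn is `O=C(C(F)(F)F)[C:7](/[CH:1]=[CH:4]/CCC[CH:6]=[CH2:5])=[CH2:2]>>O=C(C(F)(F)F)[C:7]1=[CH:1][C@@H:4]2CCC[C@H:6]2[CH2:5][CH2:2]1`. C7 carries the trifluoroacetyl group and stands between C1 and C2. C2 is a methylene end. C4 carries a chain of three methylene groups, and that chain ends at C6. C6 is double-bonded to C5, another methylene end.

As drawn, from left to right, this step is an intramolecular Diels-Alder reaction.

C4-C6 forms and C2-C5 forms. C1-C7 rises to a double bond. C4-C1 drops to a single bond, C7-C2 drops to a single bond, and C6-C5 drops to a single bond. The drawn product has a six-membered ring fused to a five-membered ring. At the saddle point that fusion is trans.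

What should this step cost? The forecaster reasoned that the alkene at C5 and C6 was unactivated and gave no strong electronic push. It thought the trifluoroacetyl group would help only slightly. It expected an added cost from rotating the diene into its s-cis form. It judged the three-carbon tether short enough for the trans approach. It reasoned that intramolecularity removed the entropic problem and left the electronic one.

And where should the step end? The forecaster reasoned that turning two pi bonds into two sigma bonds would be strongly exothermic. It expected the ketone to stay conjugated with the remaining double bond at C7 and C1. It expected the lost diene conjugation and the trans-fused skeleton to pull the other way.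

Now I need an energy, and one convention covers them: unless something else is named, barriers are counted from the reactant at its lowest located minimum and given in electronic energy, in the gas phase, at ωB97M-V/def2-TZVP//B3LYP-D3(BJ)/def2-SVP. The climb comes out as a 20.2 kcal/mol barrier above the reactant at its lowest located minimum, in electronic energy at ωB97M-V/def2-TZVP//B3LYP-D3(BJ)/def2-SVP in the gas phase. For that climb, the blind forecast of 28.0 kcal/mol for the barrier in electronic energy above the reactant at its lowest located minimum at ωB97M-V/def2-TZVP//B3LYP-D3(BJ)/def2-SVP in the gas phase proved 7.8 kcal/mol too high.

Next I move the zero. There I find a 20.2 kcal/mol barrier above the minimum at the reactant end of the path, in electronic energy at ωB97M-V/def2-TZVP//B3LYP-D3(BJ)/def2-SVP in the gas phase.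

Now I keep the structures and change the method. Level after level on the same structures (the saddle point and the minima on both sides, from B3LYP-D3(BJ)/def2-SVP), the barrier in electronic energy above the reactant at its lowest located minimum in the gas phase reads 14.4 kcal/mol at B3LYP-D3(BJ)/def2-SVP, 19.4 kcal/mol at B3LYP/6-31G(d), 18.4 kcal/mol at M06-2X/6-311+G(d,p), 13.8 kcal/mol at PBE0-D3(BJ)/def2-TZVP and 20.2 kcal/mol at ωB97M-V/def2-TZVP.

I take the shifts one by one. With B3LYP-D3(BJ)/def2-SVP as the reference, B3LYP/6-31G(d)//B3LYP-D3(BJ)/def2-SVP gives a barrier, counted from the reactant at its lowest located minimum, that is 5.0 kcal/mol higher, in electronic energy in the gas phase. With B3LYP-D3(BJ)/def2-SVP as the reference, M06-2X/6-311+G(d,p)//B3LYP-D3(BJ)/def2-SVP gives a barrier, counted from the reactant at its lowest located minimum, that is 4.0 kcal/mol higher, in electronic energy in the gas phase. For the remaining method, with B3LYP-D3(BJ)/def2-SVP as the reference, PBE0-D3(BJ)/def2-TZVP//B3LYP-D3(BJ)/def2-SVP moves the barrier, counted from the reactant at its lowest located minimum, by no more than 0.6 kcal/mol, in electronic energy in the gas phase: the two values count as about the same.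

Now I change the medium. The barrier, counted from the reactant at its lowest located minimum, falls by 1.3 kcal/mol on the way from the gas phase into a conductor-like polarizable continuum model of acetonitrile, at B3LYP-D3(BJ)/def2-SVP, in electronic energy, and the barrier, counted from the reactant at its lowest located minimum, falls by 1.5 kcal/mol on the way from the gas phase into the SMD (solvation model based on density) continuum model of acetonitrile, at B3LYP-D3(BJ)/def2-SVP, in electronic energy. The barrier, counted from the reactant at its lowest located minimum, moves by 0.6 kcal/mol on the way from the gas phase into a conductor-like polarizable continuum model of toluene, at B3LYP-D3(BJ)/def2-SVP, in electronic energy: the two values count as about the same, and the barrier, counted from the reactant at its lowest located minimum, moves by 0.8 kcal/mol on the way from the gas phase into the SMD (solvation model based on density) continuum model of toluene, at B3LYP-D3(BJ)/def2-SVP, in electronic energy: the two values count as about the same.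

I finish at the product. The path closes with a reaction energy that comes to -37.1 kcal/mol between the minima at the two ends of the path, in electronic energy at ωB97M-V/def2-TZVP//B3LYP-D3(BJ)/def2-SVP in the gas phase. I also note a reaction energy that comes to -34.6 kcal/mol between the minima at the two ends of the path, in electronic energy at B3LYP-D3(BJ)/def2-SVP in the gas phase. The step delivers a reaction energy that comes to -42.2 kcal/mol between the reactant and the product, each at its lowest located minimum, in electronic energy at ωB97M-V/def2-TZVP//B3LYP-D3(BJ)/def2-SVP in the gas phase. The blind forecast of -39.0 kcal/mol for the reaction energy in electronic energy between the reactant and the product, each at its lowest located minimum at ωB97M-V/def2-TZVP//B3LYP-D3(BJ)/def2-SVP in the gas phase proved 3.2 kcal/mol too high.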